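What happens to the bonds in this step, and how high is its barrier?

Begin with what the drawing shows: `COc1ccc(/[CH:1]=[CH:4]\[CH2:6][O:8][C:2]#[N:3])cc1>>COc1ccc([C@@H:1]([CH:4]=[CH2:6])[N:3]=[C:2]=[O:8])cc1`. On the left, C1 carries a para-methoxyphenyl ring and is joined by a double bond to C4. C4 is joined to C6, a methylene carbon bearing O8, and O8 is bound to the cyano group, C2 and N3. Two bonds are drawn as changing: N3-C1 forms and O8-C6 breaks. In the drawing, C4-C1 drops to a single bond and C6-C4 rises to a double bond. C2-O8 also rises to a double bond, and N3-C2 goes from triple to double.

The step drawn here, read from left to right, is a [3,3]-sigmatropic rearrangement of an allylic cyanate or thiocyanate to an isocyanate or isothiocyanate.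

From these structures the forecaster reasoned that the cyanate oxygen would be a good leaving atom. It expected the para-methoxyphenyl ring to stabilize positive character building at C1. Both effects should pull the path toward a loose arrangement, with the old bond well stretched before the new one gained strength. The forecaster therefore expected O8-C6 to change before N3-C1. A single passage with no intermediate should still result, since the ring geometry would hold the fragments together. The forecaster judged the isocyanate to be considerably more stable than the cyanate, so the transition state should sit midway, in a central position. The forecaster thought such shifts intrinsically easy, and the aryl group should lower the cost further.

Now to the calculation. What follows is electronic energy at B3LYP-D3(BJ)/def2-SVP in the gas phase, with each barrier counted from the minimum at the reactant end of the path, wherever nothing else is named. By bond order is meant the Wiberg bond order in the IAO basis, by charge the IAO charge.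

Keep your eye on N3-C1 and O8-C6: once 25% of the stretch of the path in which the bonds change lies behind, the electronic energy at B3LYP-D3(BJ)/def2-SVP in the gas phase has come to 12.5 kcal/mol above the minimum at the reactant end of the path; N3-C1 measures 2.66 Å (bond order 0.10), O8-C6 measures 2.00 Å (0.37).

Where does the transition state lie? The transition state comes at 28% of the stretch of the path in which the bonds change. In it the reacting atoms form a ring of six atoms. The blind forecast that the transition state would be central does not hold: the two forming and breaking bonds have made 37% of their change in bond order at the transition state, on average: by that measure (under 40% early, over 60% late) it is early; where it lies on the way, in per cent of the stretch, is another measure.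

Do the two bonds change together or one after the other? The blind forecast that O8-C6 would change before N3-C1 along the path holds: along the path O8-C6 changes before N3-C1. O8-C6 reaches half of its change at 22% of the stretch of the path in which the bonds change, and N3-C1 reaches half of its change at 68% of that stretch. The blind forecast that the path would run in one stage holds: along the path the bonds change in one stage.

How high is the barrier? The calculation gives a 17.6 kcal/mol barrier at ωB97M-V/def2-TZVP//B3LYP-D3(BJ)/def2-SVP in the gas phase, in electronic energy, above the minimum at the reactant end of the path. The path itself shows a 12.5 kcal/mol barrier at B3LYP-D3(BJ)/def2-SVP in the gas phase, in electronic energy, above the minimum at the reactant end of the path. The blind forecast of 21.0 kcal/mol for the barrier in electronic energy above the minimum at the reactant end of the path at B3LYP-D3(BJ)/def2-SVP in the gas phase lies 8.5 kcal/mol over the calculated value.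

Return to N3-C1 and O8-C6: once 99% of the stretch of the path in which the bonds change lies behind, the electronic energy at B3LYP-D3(BJ)/def2-SVP in the gas phase has come to 14.7 kcal/mol below the minimum at the reactant end of the path; N3-C1 measures 1.52 Å (bond order 0.87), O8-C6 measures 2.89 Å (0.01). From the point at 99% of that stretch the energy has 13.5 kcal/mol yet to fall to the minimum at the product end of the path. The step has a -28.2 kcal/mol reaction energy at B3LYP-D3(BJ)/def2-SVP in the gas phase, in electronic energy, between the minima at the two ends of the path.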